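The forecaster's first thought on seeing these structures was that an aldehyde carbon-oxygen double bond would add across the carbon-carbon double bond of a fluoroketene and close a four-membered lactone ring. Meet the two molecules: partner A is `O=[C:2]=[CH:4]F`, which bears C2 and C4, and partner B is `N#Cc1cccc([CH:8]=[O:7])c1`, which bears O7 and C8.

Now read the drawing with me. C2 is the central carbon of the ketene, with its oxygen attached, and C4 is the terminal carbon, which bears the fluorine. C8 is the aldehyde carbon, attached to a benzene ring that carries a cyano group meta to it, and O7 is the aldehyde oxygen. Two bonds form in this step, C2-O7 and C4-C8. In the product, O7 is bonded to C2 and to C8, and C4 is bonded to C2 and to C8, with the fluorine still on C4.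

What would you make of those two bonds from the drawing alone? The forecaster pictured one concerted event with two bonds of unequal standing. It reasoned that C2 would be the strongly electrophilic site and that O7 would attack it as the nucleophile. It reasoned that C8 would pair with C4 only once charge had been pushed onto the ketene framework. The forecaster expected C2-O7 to stand close to its final length at the transition state and expected C4-C8 to stay long.

And the substituents? The fluorine on C4 should pull density out of the ketene and should ease the attack of the oxygen. The cyano group should make O7 a poorer nucleophile and should raise the barrier somewhat. The forecaster assumed that no catalyst and no polar medium would help this reaction. It concluded with one figure for the barrier and one length for each forming bond. The forecaster judged that the transition state would be central overall, neither clearly early nor clearly late.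

Now turn to the calculation, and take the questions one at a time. What kind of path connects the two ends? The path has a single stage. Its saddle point has a single imaginary frequency of 362i cm-1. Which bond carries the motion in that mode? C4-C8 makes up 12% of the stretching of the two forming bonds in the imaginary mode, and C2-O7 makes up 88% of the stretching of the two forming bonds in the imaginary mode.

Next, the distances. How long is the new carbon-carbon contact? The optimised structure has C4-C8 at 2.46 Å at the transition state. The forecast of 2.35 Å for C4-C8 is 0.11 Å shorter than the calculated value and counts as a hit. What about the oxygen side? Here the same structure has C2-O7 at 1.79 Å. The forecast of 1.75 Å for C2-O7 is 0.04 Å shorter than the calculated value and counts as a hit. For comparison, the finished ring has C4-C8 at 1.55 Å at the product end of the path and C2-O7 at 1.37 Å.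

Now for the bonding itself: by bond order is meant the Wiberg bond order in the IAO basis, by charge the IAO charge, at B3LYP-D3(BJ)/def2-SVP. The two forming bonds carry a C4-C8 bond order of 0.20 at the transition state and a C2-O7 bond order of 0.42. The two remaining bonds of the step carry a C4-C2 bond order of 1.39 and a C8-O7 bond order of 1.40. How far along the way is that? C4-C8 has covered 21% of the way to its product bond order, and C2-O7 has covered 40% of the way to its product bond order. On average the two forming bonds stand at 31% of their change in bond order. The same structure has a synchronicity of 0.70 at the transition state. And the look of the transition state as a whole? The blind forecast that the transition state would be central does not hold: the transition state is early.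

Now you need the energies, and with them the convention: the level is ωB97M-V/def2-TZVP//B3LYP-D3(BJ)/def2-SVP in the gas phase and the energies are given in electronic energy, unless something else is named; a barrier is counted from the complex of the two partners. What does it cost to bend each molecule into its shape at the transition state? The electronic distortion energy of partner B at B3LYP-D3(BJ)/def2-SVP in the gas phase, 4.7 kcal/mol, is smaller than that of partner A, 16.6 kcal/mol. Set against that cost you have an electronic interaction energy of -13.5 kcal/mol between the two distorted partners at the transition state at B3LYP-D3(BJ)/def2-SVP in the gas phase.

What about the frontier orbitals of the two molecules? Partner A has the HOMO of partner A at -6.6 eV at B3LYP-D3(BJ)/def2-SVP and the LUMO of partner A at -2.3 eV at B3LYP-D3(BJ)/def2-SVP. Partner B has the HOMO of partner B at -7.6 eV at B3LYP-D3(BJ)/def2-SVP and the LUMO of partner B at -2.6 eV at B3LYP-D3(BJ)/def2-SVP. The gap from the HOMO of partner A to the LUMO of partner B at B3LYP-D3(BJ)/def2-SVP, 4.0 eV, is smaller than the gap from the HOMO of partner B to the LUMO of partner A at B3LYP-D3(BJ)/def2-SVP, 5.4 eV.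

How do the two ends of the path compare? The calculation gives a reaction energy in electronic energy between the minima at the two ends of the path at ωB97M-V/def2-TZVP//B3LYP-D3(BJ)/def2-SVP in the gas phase that comes to -36.6 kcal/mol. And how high is the climb? One figure is a barrier in electronic energy above the separated molecules at B3LYP-D3(BJ)/def2-SVP in the gas phase that comes to 7.9 kcal/mol. The figure that goes with the convention you just met is a barrier in electronic energy above the complex of the two partners at ωB97M-V/def2-TZVP//B3LYP-D3(BJ)/def2-SVP in the gas phase that comes to 17.8 kcal/mol. The blind forecast of 28.0 kcal/mol for the barrier in electronic energy above the complex of the two partners at ωB97M-V/def2-TZVP//B3LYP-D3(BJ)/def2-SVP in the gas phase lies 10.2 kcal/mol over the calculated value.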